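How high is the barrier for this step, and how far does the number differ from one level of theory to another?

Start with the bonds in `C[Si](C)(C)C/[C:6]([CH3:9])=[CH:5]/[CH:1]=[O:4]>>C[Si](C)(C)C[C:6](=[CH2:9])/[CH:5]=[CH:1]\[OH:4]`: H9-O4 forms and H9-C9 breaks. Read the labels along the chain and you can see what else has to happen. H9 begins on the methyl carbon C9, and C9 is joined to C6. C6 carries a trimethylsilylmethyl group and is double-bonded to C5; C5 is joined to C1, and C1 is double-bonded to O4. On the right-hand side the bonding along that chain is different. C9-C6 rises to a double bond and C5-C1 rises to a double bond, while C6-C5 drops to a single bond and C1-O4 drops to a single bond. The oxygen now carries H9 as a hydroxyl group.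

As drawn, from left to right, this step is a [1,5] sigmatropic shift of hydrogen from a methyl group, cis to the carbonyl group, to the oxygen of an enone or enal, giving a dienol.

Now put your question in terms of this molecule. What does it cost to carry H9 from C9 to O4? What is the energy of the product against the reactant? And what becomes of each number when the level changes while the structures stay as they are?

Here is how the calculation was set up. The saddle point and the minima on both sides were optimised at B3LYP-D3(BJ)/def2-SVP, the geometry's own level. Every other level you meet below is a single point on those geometries. Unless something else is named, an energy here is an electronic energy at B3LYP-D3(BJ)/def2-SVP in the gas phase and a barrier is counted from the reactant at its lowest located minimum.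

For carrying H9 from C9 to O4, the calculation gives a barrier of 26.5 kcal/mol above the reactant at its lowest located minimum, in electronic energy at B3LYP-D3(BJ)/def2-SVP in the gas phase. The product side of the step comes with an 11.1 kcal/mol reaction energy between the reactant and the product, each at its lowest located minimum, in electronic energy at B3LYP-D3(BJ)/def2-SVP in the gas phase.

Now the other levels, one at a time, with the same structures underneath. Take B3LYP/6-31G(d) next, whose functional carries the same name as that of the geometry's level. What does the saddle point come to there? The step has a barrier of 30.8 kcal/mol above the reactant at its lowest located minimum, in electronic energy at B3LYP/6-31G(d)//B3LYP-D3(BJ)/def2-SVP in the gas phase. The product side comes with a 16.2 kcal/mol reaction energy between the reactant and the product, each at its lowest located minimum, in electronic energy at B3LYP/6-31G(d)//B3LYP-D3(BJ)/def2-SVP in the gas phase. With B3LYP-D3(BJ)/def2-SVP as the reference, B3LYP/6-31G(d)//B3LYP-D3(BJ)/def2-SVP gives a barrier, counted from the reactant at its lowest located minimum, that is 4.3 kcal/mol higher, in electronic energy in the gas phase.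

Then comes a functional of another name on the basis set of the geometry's level, PBE0-D3(BJ)/def2-SVP. How high is the saddle point now? The calculation places the step at a barrier of 24.7 kcal/mol above the reactant at its lowest located minimum, in electronic energy at PBE0-D3(BJ)/def2-SVP//B3LYP-D3(BJ)/def2-SVP in the gas phase. For the product side there is a 10.4 kcal/mol reaction energy between the reactant and the product, each at its lowest located minimum, in electronic energy at PBE0-D3(BJ)/def2-SVP//B3LYP-D3(BJ)/def2-SVP in the gas phase. With B3LYP-D3(BJ)/def2-SVP as the reference, PBE0-D3(BJ)/def2-SVP//B3LYP-D3(BJ)/def2-SVP gives a barrier, counted from the reactant at its lowest located minimum, that is 1.8 kcal/mol lower, in electronic energy in the gas phase.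

The remaining level is M06-2X/def2-TZVP, where functional and basis set both carry other names. Here the step has a barrier of 28.4 kcal/mol above the reactant at its lowest located minimum, in electronic energy at M06-2X/def2-TZVP//B3LYP-D3(BJ)/def2-SVP in the gas phase. Its product side comes with an 8.2 kcal/mol reaction energy between the reactant and the product, each at its lowest located minimum, in electronic energy at M06-2X/def2-TZVP//B3LYP-D3(BJ)/def2-SVP in the gas phase. With B3LYP-D3(BJ)/def2-SVP as the reference, M06-2X/def2-TZVP//B3LYP-D3(BJ)/def2-SVP gives a barrier, counted from the reactant at its lowest located minimum, that is 1.9 kcal/mol higher, in electronic energy in the gas phase.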